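Ring of reacting atoms to start with: at the saddle point of `C[C:8]#[N+:1][O-:3].COC[C:2]#[N:4]>>COC[c:2]1[o:3][n:1][c:8](C)[n:4]1`, five atoms make the ring, C8, N1, O3, C2 and N4.

As drawn, from left to right, this step is a 1,3-dipolar cycloaddition of a nitrile oxide to a nitrile.

Three of those atoms come from the nitrile oxide `C[C:8]#[N+:1][O-:3]`. C8 carries a methyl group and a triple bond to N1. N1 has a formal plus charge and a single bond to O3, and O3, a terminal atom, has a formal minus charge. The other two atoms come from the nitrile `COC[C:2]#[N:4]`. C2 carries a triple bond to N4 and a methylene group, and that methylene group carries a methoxy group. N4 is a terminal atom, bonded to C2 alone.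

The two ends of the nitrile oxide, C8 and O3, each meet one end of the nitrile. The pairing as drawn is carbon to nitrogen and oxygen to carbon: C8-N4 forms, and O3-C2 forms. That makes two new bonds, and nothing breaks outright. C8-N1, a triple bond in the nitrile oxide, drops to a double bond in the Kekulé form of the product, and N4-C2, the triple bond of the nitrile, drops to a double bond in the same way. The bonds inside the methyl group and the methoxymethyl group are the same on both sides of the arrow.

The product `COC[c:2]1[n:4][c:8](C)[n:1][o:3]1` is a new five-membered ring of two carbons, two nitrogens and one oxygen, with no formal charges. C2 now bears the methoxymethyl group between O3 and N4, and C8 bears the methyl group between N1 and N4.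

B3LYP-D3(BJ)/def2-SVP, gas phase, for energies, geometries and harmonic frequencies alike; in this class two molecules meet at the saddle point, and both barriers count from the separated molecules.

Zero-point energy is what a molecule's vibrations keep at absolute zero; a barrier takes in its change from starting point to saddle point.

In electronic energy 8.5 kcal/mol, with zero-point energy 9.3 kcal/mol: this reaction's correction comes to +0.8 kcal/mol.

In the 56 reactions counted for this class the median correction is +0.7 kcal/mol, four in five from +0.4 kcal/mol to +1.2 kcal/mol.

A margin of 0.5 kcal/mol around the electronic barrier plus 0.7 kcal/mol took in at least four in five of these reactions: keep it for a further reaction.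

Here: 9.2 kcal/mol by the sum, 9.3 kcal/mol by the calculation: 0.1 kcal/mol apart, inside the margin.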